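Start with the groups that flank the turning bond, and take `O=c1[nH][c:2](=O)[c:6](-[c:5]2[n:3](-[c:9]3[c:7]([F:11])ccc[c:8]3[F:4])[n:1]n[cH:10]2)cn1[C@H]1C[C@H](O)[C@@H](CO)O1`, compound P, where a fluorinated benzene ring hangs on a triazole nitrogen. Of the four atoms beside the axis of compound P, C8 bears a fluorine, C7 bears a fluorine, C5 bears an aryl ring and N1 is bare. Now take `COc1c[cH:16][c:19](-[c:12]2[c:13](-[c:14]3cccc[cH:17]3)cc(=O)n(C[C@H]3CCc4c(cccc4OCC(=O)O)C3)[n:15]2)[c:20]([F:21])c1`, compound Q, where a fluorinated methoxybenzene ring hangs on a pyridazinone carbon. Next to the axis of compound Q, N15 is bare, C13 bears an aryl ring, C16 bears a hydrogen and C20 bears a fluorine. You can see what the pair share: the heterocycle side of each axis offers a bare ring nitrogen, N1 and N15, and an aryl-bearing ring carbon, C5 and C13, while the benzene side offers a fluorine-bearing carbon, C7 and C20. The step, each time, is a biaryl-type turn through the plane. You can also see what differs: the remaining benzene neighbour is C8 with its fluorine in compound P and C16 with its hydrogen in compound Q, and the axis starts from ring nitrogen N3 in compound P but from ring carbon C12 in compound Q. Structures and energies stem from a neural network potential named OrbMol v2. Follow compound P first. The measure is gas-phase electronic energy, from the starting form. You face a climb of 16.5 kcal/mol to the saddle point for compound P, and behind it stands a return barrier of compound P of 15.2 kcal/mol. One starting conformer of each molecule was followed. Where does the path end? Counted from the start, the final form of compound P is 1.3 kcal/mol higher. How do the rings move? The angle between the two ring planes of compound P goes from about 60° at the outset to 6° at the top and to about 70° at the finish. Which atoms meet? At the top C5 of compound P faces C7 and N1 faces C8. The dihedral angle C5-N3-C9-C8 of compound P measures 173° at the top. Now look at the contacts. Where C5 of compound P passes C7, the nearest approach is C6···F11 at 2.55 Å. At the top, where N1 of compound P meets C8, N1···F4 is down to 2.49 Å. And the axis itself? N3-C9 of compound P is 1.41 Å at the outset, 1.43 Å at the top and 1.41 Å at the finish. C6-C5 of compound P turns as well on the way. That bond carries the uracil ring on the triazole.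

Turn to compound Q, where you reach a saddle point 8.5 kcal/mol above the start for compound Q. And the end of the path? The end of compound Q lies at 0.5 kcal/mol against the start, which counts as level. And the rings? At the outset the twist about C12-C19 of compound Q is about 55°, at the top 0°, at the finish about 55°. Who meets whom? Going through the plane brings C13 of compound Q past C16 and N15 past C20. The torsion C13-C12-C19-C20 of compound Q measures -179° at the top. At the top, where C13 of compound Q meets C16, C14···H16 is down to 2.22 Å. Where N15 of compound Q passes C20, the nearest approach is N15···F21 at 2.54 Å. The angle C12-C19-C16 of compound Q moves from 122° through 123° at the top to 121°. C13-C14 of compound Q turns as well on the way. That bond carries the phenyl ring on the pyridazinone. The potential imitates ωB97M-V/def2-TZVPD. What does the axis bond do here? At the outset C12-C19 of compound Q is 1.48 Å, at the top 1.50 Å, at the finish 1.48 Å. A single way over the top was located in each molecule, and others may exist. Now set the pair side by side. Compound Q passes over a barrier 8.0 kcal/mol lower than that of compound P. Before you credit the axis alone, look at the far ends of the drawings: a sugar on the uracil of compound P, and a fused ring system with an oxyacetic acid arm on the pyridazinone of compound Q. The molecules differ in more than the groups next to the axis.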